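`C[C:3](=[CH:10][CH-:4][N+:2](c1cccnc1)=[CH2:1])[CH3:9]>>C[C:3](/[CH:10]=[CH:4]\[N:2](c1cccnc1)[CH3:1])=[CH2:9]`

`C[C:3](=[CH:10][CH-:4][N+:2](c1ccc([N+](=O)[O-])cc1)=[CH2:1])[CH3:9]>>C[C:3](/[CH:10]=[CH:4]\[N:2](c1ccc([N+](=O)[O-])cc1)[CH3:1])=[CH2:9]`

The pair shown is made of two reactions of a single class: each time, from left to right as drawn, a [1,6] shift of hydrogen from a methyl group, cis to the dipole on the far carbon of the vinyl group, to the methylene end of a vinyl azomethine ylide, giving an N-methyl-1-aminodiene.

The single change between the two structures is the group on N2: the 3-pyridyl member carries a 3-pyridyl ring there, the 4-nitrophenyl member a 4-nitrophenyl ring. The left-hand side of each reaction is the ylide. In it, N2 bears a formal positive charge and is doubly bonded to the methylene carbon C1 and singly bonded to C4, which bears a formal negative charge. C4 is joined to C10, and C10 is doubly bonded to C3, which carries the methyl carbon C9 and a second methyl group. The right-hand side is a neutral diene in which C1 is a methyl group on N2 and C9 is a methylene end on C3. The same bonds change in both reactions. H9-C1 is a new bond, and H9-C9 breaks. C9-C3 rises to a double bond, and C10-C4 rises to a double bond. C3-C10 drops to a single bond, and N2-C1 drops to a single bond. The formal charges on N2 and C4 are gone. On each side, the changed ring is bonded through a ring carbon to N2, an atom whose bonds change. In the 3-pyridyl member, one ring carbon separates the ring nitrogen from that ring carbon. In the 4-nitrophenyl member, the nitro group sits on the ring carbon opposite it.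

Neither the kind of energy nor the medium changes: each number is an electronic reaction energy in the gas phase; either member's reaction energy is a difference between the reactant and the product, each at its lowest located minimum: right-hand side less left-hand side; structures are not part of the comparison: reactants and products are those optimised at B3LYP-D3(BJ)/def2-SVP for both levels; lower means further towards the negative; at 1.0 kcal/mol or less apart, two reaction energies are too close to call. For the reaction energy at B3LYP/def2-SVP the calculation returns -24.0 kcal/mol for the 3-pyridyl member and -27.1 kcal/mol for the 4-nitrophenyl member; the two differ by 3.1 kcal/mol, with the 4-nitrophenyl member the lower. The 3-pyridyl member's reaction energy at B3LYP-D3(BJ)/def2-SVP amounts to -25.2 kcal/mol, the 4-nitrophenyl member's to -28.4 kcal/mol, so that the 4-nitrophenyl member lies 3.2 kcal/mol lower. Run the 4-nitrophenyl member's reaction forwards and the 3-pyridyl member's backwards, on paper: the energy of that exchange is the 4-nitrophenyl member's reaction energy less the 3-pyridyl member's. On going from B3LYP/def2-SVP to B3LYP-D3(BJ)/def2-SVP the reaction energy of the 3-pyridyl member shifts by -1.2 kcal/mol, the one of the 4-nitrophenyl member by -1.3 kcal/mol: the difference goes from -3.1 kcal/mol to -3.2 kcal/mol, a change of 0.1 kcal/mol. Within the class (58 counted pairs from 63 reactions), the median shift of a reaction energy is 1.0 kcal/mol in size, the median change of a difference 0.4 kcal/mol; eight in ten differences change by 1.0 kcal/mol or less; of 50 pairs with a lower member at B3LYP/def2-SVP, that member is still the lower at B3LYP-D3(BJ)/def2-SVP in 49, the other one in none, and the call is too close in 1; this pair is one of the pairs counted for the class. In the case of one more pair from this class, the difference at B3LYP/def2-SVP serves as the estimate at B3LYP-D3(BJ)/def2-SVP, to within 1.0 kcal/mol eight times out of ten; in 49 of the 50 ranked pairs the lower member stays the same; for a single reaction energy the median shift is 1.0 kcal/mol: at least twice a difference's 0.4 kcal/mol; agreement between the two settings is counted; the accuracy of either level is a separate matter. For this pair the rule is off by 0.1 kcal/mol, a miss within the 1.0 kcal/mol that covers eight pairs in ten; at B3LYP/def2-SVP as at B3LYP-D3(BJ)/def2-SVP, the lower reaction energy belongs to the 4-nitrophenyl member.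

How often such an estimate holds was counted on some computed cases of the class; for further cases it may hold less often.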